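`C[c:8]1[n:1][n:4][cH:2][n:3][n:7]1.COC[C:6](C)=[CH2:5]>>COC[C@:6]1(C)[C@@H:2]2[N:4]=[N:1][C@@:8](C)([N:7]=[N:3]2)[CH2:5]1`

`C[c:8]1[n:1][n:4][cH:2][n:3][n:7]1.C[C:6](C)=[CH2:5]>>C[C@:8]12[N:1]=[N:4][C@H:2]([N:3]=[N:7]1)[C:6](C)(C)[CH2:5]2`

The pair shown is made of two reactions of a single class: each time, from left to right as drawn, a Diels-Alder reaction of an azine with an alkene or allene.

A single group separates the two structures: on C6 the methoxymethyl member carries a methoxymethyl group where the methyl member carries a methyl group. On the left-hand side of each reaction stand two molecules: the same azine, a six-membered ring of C8, N1, N4, C2, N3 and N7 with a methyl group on C8, and an alkene whose double bond joins the methylene carbon C5 to C6. On the right-hand side of each stands one bicyclic molecule. For both members, the right-hand side has two bonds that the left-hand side lacks, C8-C5 and C2-C6, and no connection between two atoms is gone. C5-C6 drops to a single bond. N1-N4 and N7-N3 rise to double bonds, while C8-N1, C8-N7, N3-C2 and N4-C2 drop to single bonds. C8 and C2 are bridgeheads on the right-hand side, joined by three two-atom bridges: N1-N4, N7-N3 and C5-C6. The changed group sits on C6 on both sides, on an atom whose bonds change: on the left-hand side at one end of the alkene double bond, on the right-hand side on a ring carbon bonded to C2 and C5.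

One definition serves both members: right-hand side less left-hand side, taken between the separate, relaxed molecules of the two sides; which member has the lower, that is the more negative, reaction energy is said only for differences above 1.0 kcal/mol; the same structures, those optimised at B3LYP-D3(BJ)/def2-SVP, are used at both levels; gas phase and electronic energy are common to the four reaction energies.

At M06-2X/def2-TZVP, -23.8 kcal/mol is computed as the reaction energy of the methoxymethyl member, -22.1 kcal/mol as that of the methyl member: a difference of 1.7 kcal/mol, and the methoxymethyl member lies lower.

The reaction energies at ωB97M-V/def2-TZVP are -26.8 kcal/mol (the methoxymethyl member) and -24.7 kcal/mol (the methyl member): the methoxymethyl member is lower in reaction energy by 2.1 kcal/mol.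

Run the methyl member's reaction forwards and the methoxymethyl member's backwards, on paper: the energy of that exchange is the methyl member's reaction energy less the methoxymethyl member's.

The shifts from M06-2X/def2-TZVP to ωB97M-V/def2-TZVP are -3.0 kcal/mol (the methoxymethyl member) and -2.6 kcal/mol (the methyl member); that takes the difference from +1.7 kcal/mol to +2.1 kcal/mol: a change of 0.4 kcal/mol.

For 319 counted pairs from 277 reactions of the class, this change of level shifts a reaction energy by 2.9 kcal/mol and the difference within a pair by 0.3 kcal/mol, median sizes; in eight pairs out of ten the difference changes by at most 0.7 kcal/mol; 234 pairs can be ranked at M06-2X/def2-TZVP, and at ωB97M-V/def2-TZVP the ranking is unchanged in 206, reversed in none and lost, as too close, in 28; the pairs counted for the class include this pair.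

In the case of one more pair from this class, the difference at ωB97M-V/def2-TZVP can be put equal to the one at M06-2X/def2-TZVP, a rule that is off by 0.7 kcal/mol or less eight times out of ten; of the 234 ranked pairs the ranking survives in 206; single reaction energies are shifted at least twice as much, 2.9 kcal/mol against 0.3 kcal/mol in the median; the 0.7 kcal/mol reflects how the differences scatter, not how accurate either level is.

The rule, applied to this pair, misses by 0.4 kcal/mol, within the 0.7 kcal/mol allowed; the methoxymethyl member stays the lower member, at M06-2X/def2-TZVP and at ωB97M-V/def2-TZVP.

How often such an estimate holds was counted on some computed cases of the class; for further cases it may hold less often.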